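`C[C@H:3]1[CH:7]=[C:6](c2ccc(C#N)cc2)[CH2:8][S:9]1(=O)=O>>C/[CH:3]=[CH:7]/[C:6](c1ccc(C#N)cc1)=[CH2:8].O=[S:9]=O`

`C[Si](C)(C)O[C:6]1=[CH:7][C@@H:3](C)[S:9](=O)(=O)[CH2:8]1>>C[Si](C)(C)O[C:6](/[CH:7]=[CH:3]/C)=[CH2:8].O=[S:9]=O`

The two reactions shown share their class: either one, taken from left to right as drawn, is a cheletropic loss of sulfur dioxide from a 3-sulfolene to a diene.

Both the 4-cyanophenyl member and the trimethylsiloxy member have one molecule on the left-hand side: a five-membered ring of four carbons and one sulfur, with two oxygens on the sulfur. In this ring S9 is bonded to C3, which carries a methyl group, and to C8, a methylene carbon. The remaining ring atoms, C7 and C6, are joined by a double bond and link C3 to C8. The right-hand side of each reaction holds two molecules: sulfur dioxide, built on S9, and an open-chain diene whose carbon sequence runs C3, C7, C6, C8, with the methyl group on C3 at one end and the methylene carbon C8 at the other.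

C3-S9 and C8-S9 break, and the ring is gone. C3-C7 rises to a double bond; C6-C8 rises to a double bond; C7-C6 drops to a single bond.

The one group that is changed stands on C6. In the 4-cyanophenyl member it is a 4-cyanophenyl group, bonded through a carbon of its benzene ring; in the trimethylsiloxy member it is a trimethylsiloxy group, bonded through its oxygen. On the left-hand side C6 is itself an atom whose bonds change, and it is next to C8, which is bonded to S9. On the right-hand side the group stands on an inner carbon of the diene, and sulfur dioxide holds no part of it.

Lower means more negative or less positive, and a lower member is named only where the two differ by more than 1.0 kcal/mol; a reaction energy is, for both members, the difference between the separate, relaxed molecules of the two sides, left-hand side subtracted from right-hand side; gas phase and electronic energy are common to the four reaction energies; reactants and products keep the structures optimised at B3LYP-D3(BJ)/def2-SVP, at whichever level their energy is computed.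

At B3LYP-D3(BJ)/def2-SVP, 9.3 kcal/mol is computed as the reaction energy of the 4-cyanophenyl member, 8.6 kcal/mol as that of the trimethylsiloxy member: too close to call, the difference being 0.7 kcal/mol.

The reaction energies at B3LYP-D3(BJ)/def2-TZVP are 13.2 kcal/mol (the 4-cyanophenyl member) and 11.5 kcal/mol (the trimethylsiloxy member); the trimethylsiloxy member's reaction energy is the lower of the two, by 1.7 kcal/mol.

Subtracting the 4-cyanophenyl member's reaction energy from the trimethylsiloxy member's gives the energy of a formal exchange: the trimethylsiloxy member's reaction forwards, the 4-cyanophenyl member's backwards.

Between B3LYP-D3(BJ)/def2-SVP and B3LYP-D3(BJ)/def2-TZVP the shifts in reaction energy are +3.9 kcal/mol for the 4-cyanophenyl member, +2.9 kcal/mol for the trimethylsiloxy member: the difference goes from -0.7 kcal/mol to -1.7 kcal/mol, a change of 1.0 kcal/mol.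

Within the class (438 counted pairs from 294 reactions), the median shift of a reaction energy is 4.2 kcal/mol in size, the median change of a difference 0.6 kcal/mol; eight in ten differences change by 1.3 kcal/mol or less; a lower member is named at B3LYP-D3(BJ)/def2-SVP in 330 pairs; at B3LYP-D3(BJ)/def2-TZVP that member stays lower in 299, gives way in none, and the call is too close in 31; this pair was itself counted for the class.

If a further pair from the class is to be judged, the difference at B3LYP-D3(BJ)/def2-TZVP can be put equal to the one at B3LYP-D3(BJ)/def2-SVP, a rule that is off by 1.3 kcal/mol or less eight times out of ten; the lower member stays the lower in 299 of 330 pairs that can be ranked; single reaction energies are shifted at least twice as much, 4.2 kcal/mol against 0.6 kcal/mol in the median; the accuracy of either level is not what these counts test.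

This pair: a change of 1.0 kcal/mol in the difference, within the 1.3 kcal/mol that covers eight pairs in ten; no ranking can be given at B3LYP-D3(BJ)/def2-SVP; at B3LYP-D3(BJ)/def2-TZVP the trimethylsiloxy member is the lower.

How often such an estimate holds was counted on some computed cases of the class; for further cases it may hold less often.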